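`C[C:9](C)=[S+:5][O-:1].c1ccc([C:4]#[CH:3])nc1>>C[C:9]1(C)[S:5][O:1][C:4](c2ccccn2)=[CH:3]1`

`C[C:9](C)=[S+:5][O-:1].C[C:4]#[CH:3]>>C[C:9]1(C)[S:5][O:1][C:4](C)=[CH:3]1`

The pair shown is made of two reactions of a single class: each time, from left to right as drawn, a 1,3-dipolar cycloaddition of a sulfine (a thiocarbonyl oxide) to an alkyne.

A single group separates the two structures: on C4 the 2-pyridyl member carries a 2-pyridyl ring, joined through the ring carbon next to the nitrogen, and the methyl member a methyl group. The left-hand side of each reaction holds two molecules. One is the same sulfine in both members, `C[C:9](C)=[S+:5][O-:1]`, in which C9 bears two methyl groups and is double-bonded to S5; S5 carries a positive formal charge and its neighbour O1 a negative one. The other is a terminal alkyne, with hydrogen on C3 and the varied group on C4. The right-hand side of each reaction holds one molecule, a five-membered ring running C9, S5, O1, C4, C3 and back to C9. Two bonds are new there: C9-C3 forms and O1-C4 forms. C9-S5 drops to a single bond, C3-C4 is a double bond in place of the triple bond, and the formal charges on S5 and O1 are gone. The varied group stands on C4 on both sides, directly on an atom whose bonds change: on an alkyne carbon at the left, on the ring carbon bonded to O1 at the right.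

Neither the kind of energy nor the medium changes: each number is an electronic reaction energy in the gas phase; reaction energies are ranked with their signs, the more negative being the lower, and not ranked at 1.0 kcal/mol or less apart; for both members the reaction energy is taken between the separate, relaxed molecules of the two sides, right-hand side less left-hand side; the same structures, those optimised at B3LYP-D3(BJ)/def2-SVP, are used at both levels. The 2-pyridyl member's reaction energy at B3LYP/def2-SVP amounts to -56.7 kcal/mol, the methyl member's to -53.5 kcal/mol; the two differ by 3.2 kcal/mol, with the 2-pyridyl member the lower. At B3LYP-D3(BJ)/def2-SVP the 2-pyridyl member shows a reaction energy of -63.7 kcal/mol, the methyl member one of -59.7 kcal/mol; the difference comes to 4.0 kcal/mol, and the lower value belongs to the 2-pyridyl member. The difference, the methyl member's reaction energy less the 2-pyridyl member's, is itself a reaction energy: that of a formal exchange, the methyl member's reaction run forwards and the 2-pyridyl member's run backwards. From B3LYP/def2-SVP to B3LYP-D3(BJ)/def2-SVP, -7.0 kcal/mol is the shift of the 2-pyridyl member's reaction energy and -6.2 kcal/mol that of the methyl member's; that takes the difference from +3.2 kcal/mol to +4.0 kcal/mol: a change of 0.8 kcal/mol. The count for this class covers 617 pairs built from 500 reactions: a reaction energy shifts by 8.3 kcal/mol in the median, a difference by 0.7 kcal/mol (sizes only); eight in ten differences change by 1.3 kcal/mol at most; for the 467 pairs that can be ranked at B3LYP/def2-SVP, the ranking at B3LYP-D3(BJ)/def2-SVP is the same in 425, reversed in 1 and too close to call in 41; this pair is one of the pairs counted for the class. Given a further pair from this class, the difference at B3LYP-D3(BJ)/def2-SVP can be put equal to the one at B3LYP/def2-SVP, a rule that is off by 1.3 kcal/mol or less eight times out of ten; in 425 of the 467 ranked pairs the lower member stays the same; single reaction energies are shifted at least twice as much, 8.3 kcal/mol against 0.7 kcal/mol in the median; the accuracy of either level is not what these counts test. This pair's own difference changes by 0.8 kcal/mol between the two settings, within the rule's 1.3 kcal/mol; and the 2-pyridyl member keeps the lower reaction energy from B3LYP/def2-SVP to B3LYP-D3(BJ)/def2-SVP.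

How often such an estimate holds was counted on some computed cases of the class; for further cases it may hold less often.

Oxidised sulfur needs a larger basis than def2-SVP. On the same geometries the more reliable ωB97M-V/def2-TZVP gives reaction energies of -51.9 kcal/mol for the 2-pyridyl member and -48.9 kcal/mol for the methyl member.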